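The exam question: which bonds change in `CC/[C:9]([N:6]=[N+:3]=[N-:8])=[N:1]\C>>CC[c:9]1[n:6][n:3][n:8][n:1]1C`, and how high is the barrier of this ring closure?

One bond has to be made, N1-N8, and no bond has to be broken outright. Among the bonds that stay in place, C9-N6 rises to a double bond, and N1-C9 and N6-N3 drop to single bonds.

The reactant `CC/[C:9]([N:6]=[N+:3]=[N-:8])=[N:1]\C` can be read atom by atom. C9 carries the ethyl group, a double bond to N1 and a single bond to N6. N1 carries the methyl group, and as drawn this group stands on the same side of the double bond as the ethyl group. The azide chain stands on the other side, the side of N1 that bears no substituent. The chain runs from N6 through N3 to N8, with a formal positive charge on N3 and a formal negative charge on N8, its open end. The atoms N1, C9, N6, N3 and N8 thus form an open chain, and a bond between its two ends closes it. Nothing leaves and nothing joins: the step is an isomerisation.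

The product `CC[c:9]1[n:6][n:3][n:8][n:1]1C` holds a five-membered ring of one carbon and four nitrogens, a tetrazole, and the formal charges of the drawn reactant are gone. The ethyl group stays on C9 and the methyl group stays on N1, so the methyl group ends up on a ring nitrogen next to the carbon with the ethyl group. N1 passes from two neighbours to three, N8 passes from one neighbour to two, and C9 keeps its three neighbours. That settles the bonds. The remaining question is the height of the barrier.

Energies are electronic, at B3LYP-D3(BJ)/def2-SVP; the barrier is counted from the minimum at the reactant end of the path; each number in a solvent rests on single points at the gas-phase geometries and is set against the gas phase; 0.5 kcal/mol or less counts as about the same. For this ring closure the calculation finds a barrier of 13.5 kcal/mol in the gas phase. In the conductor-like model acetonitrile lowers the barrier by 1.0 kcal/mol and toluene lowers it by 0.5 kcal/mol: the second counts as about the same as in the gas phase. In SMD acetonitrile lowers the barrier by 1.6 kcal/mol and toluene lowers it by 1.0 kcal/mol. For acetonitrile SMD leaves the barrier 0.6 kcal/mol below the conductor-like model's, the larger of the two gaps between the models. Charges are IAO charges. The labelled atoms are C9, the carbon with the ethyl group, N1, the nitrogen with the methyl group, and N6, N3 and N8, the nitrogens of the azide chain; at them N1-N8 forms, C9-N6 rises to a double bond, and N1-C9 and N6-N3 drop to single bonds. Signs aside, the labelled atoms bear 0.24 e less charge at the transition state than at the reactant end of the path. In every 100 steps computed alike whose labelled atoms bear over 0.10 e less charge, signs aside, at the transition state, acetonitrile in the conductor-like model lowers the barrier in 31, raises it in 33 and leaves it about the same in 36: this step belongs to the 31 with the lower barrier; in SMD acetonitrile lowers this step's barrier.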